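The drawn reaction sets a substrate against the phthalimide oxyl: `CCOC(=O)[C@@H]1N=C(c2cc(OC)ccc2O)O[C@@H:3]1C.O=C1c2ccccc2C(=O)[N:9]1[O:6]>>CCOC(=O)[C@@H]1N=C(c2cc(OC)ccc2O)O[C:3]1C.O=C1c2ccccc2C(=O)[N:9]1[OH:6]`. The substrate holds a five-membered ring with one nitrogen and one oxygen among its atoms. In that ring, C3 bears a methyl group, the ring oxygen and H3, and the ester group stands on the neighbouring ring carbon. In the phthalimide oxyl, O6 is bonded to N9, which carries two carbonyl groups. The C3-H3 bond breaks and the H3-O6 bond forms, and the right-hand side has a radical at C3 and a hydrogen on O6. This is a hydrogen atom transfer to the phthalimide N-oxyl radical.

The forecaster was shown the structures, the changing bonds, the method and what was asked, but no number. The forecaster reasoned that the radical at C3 would be tertiary and would gain some stabilisation from the methyl group and the lone pair of the ring oxygen. It thought that this oxygen would donate less than an ether oxygen. The forecaster expected the ester group to withdraw slightly and the five-membered ring to hinder ideal overlap. It judged that the carbon-hydrogen bond being broken should be somewhat stronger than the oxygen-hydrogen bond formed, and that the step should be mildly uphill. The forecaster reasoned from the intrinsic barriers it assumed for abstractions by this oxyl from activated carbon-hydrogen bonds. It thought that attraction between the partners would be partly lost at the saddle point and would add a little to the barrier. The forecaster expected a somewhat late transition state because the step should be slightly uphill. The transferring hydrogen should lie past the midpoint in relative terms. The carbon-hydrogen bond should be stretched beyond its normal length, and the forming oxygen-hydrogen bond should remain above its final length.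

Values are gas-phase electronic energy, counted from the two partners' complex. The energies and structures were produced by a neural network potential named OrbMol v2. The potential mimics ωB97M-V/def2-TZVPD. Each electronic energy includes a correction from a small network taught on related steps at the potential's target DFT level. This step has a 22.9 kcal/mol barrier; the blind guess of 15.0 kcal/mol for the barrier was 7.9 kcal/mol too low. Beside it stands an 11.8 kcal/mol reaction energy from start to end of the path, with the products together as one complex. The barrier is counted from one conformer and arrangement of the partners, and a lower one is not ruled out.

The geometries come next. The nitrogen-oxygen bond of the oxyl appears as N9-O6 at 1.25 Å at the reactant end of the path, N9-O6 at 1.33 Å in the transition state and N9-O6 at 1.37 Å in the path's last minimum. On the carbon side, the reactant has C3-H3 of length 1.09 Å at the start of the path. The transition state has a C3-H3 distance of 1.32 Å. The guess of 1.31 Å for C3-H3 ended up 0.01 Å too short. On the oxygen side, the product has an H3-O6 length of 0.98 Å in the path's last minimum. The transition state shows H3-O6 at 1.20 Å. For this bond, the forecast of 1.21 Å for H3-O6 lay 0.01 Å too long. Electronic energies include no zero-point energy, while a hydrogen moves in this step.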